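A methyl ester group, two methyl groups and a bromine atom sit on the reacting atoms of `COC(=O)[C:6]#[N+:3][N-:7]C.C[C:5]#[C:2]Br>>COC(=O)[c:6]1[n:3][n:7](C)[c:2](Br)[c:5]1C`.

The step drawn here, read from left to right, is a 1,3-dipolar cycloaddition of a nitrile imine to an alkyne.

What does each reactant carry? In the nitrile imine `C[N-:7][N+:3]#[C:6]C(=O)OC`, C6 bears the methyl ester group and is triply bonded to N3, which holds a formal positive charge. N3 is singly bonded to N7, which holds a formal negative charge and bears a methyl group. In the alkyne `C[C:5]#[C:2]Br`, the triple bond C5-C2 has a methyl group on C5 and the bromine atom on C2.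

What stands on the product side? The single molecule `COC(=O)[c:6]1[n:3][n:7](C)[c:2](Br)[c:5]1C` is a pyrazole, with a ring of five atoms in the sequence C6, N3, N7, C2, C5, and it carries no formal charges.

Which bonds are new? C6-C5 forms, joining the ester-bearing carbon to the methyl-bearing carbon of the alkyne. N7-C2 forms, joining the methyl-bearing nitrogen to the bromine-bearing carbon.

Which bonds are gone? None of the drawn connections between atoms is lost. C6-N3 and C5-C2, each triple as drawn in its reactant, are ring bonds of the product.

Reaction energies are differences between the separate, relaxed molecules of the two sides; electronic energies in the gas phase are used throughout; both levels are run on one set of geometries, from B3LYP-D3(BJ)/def2-SVP.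

This step's reaction energy reads -107.4 kcal/mol at B3LYP/def2-SVP and -116.1 kcal/mol at B3LYP-D3(BJ)/def2-SVP; the shift is -8.7 kcal/mol.

Within the class, over 384 counted steps, the median shift is -7.7 kcal/mol and eight of ten fall between -9.7 kcal/mol and -5.3 kcal/mol; among those counted, this step lies inside that span.

For a further step in this class, the class's rule gives that step's reaction energy at B3LYP-D3(BJ)/def2-SVP as the one at B3LYP/def2-SVP less 7.7 kcal/mol, allowing 2.4 kcal/mol, that span's farthest reach from its median; the margin is on the shift between the two levels alone, not on how accurate either level is.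

On this step: -107.4 kcal/mol less 7.7 kcal/mol gives -115.1 kcal/mol, against -116.1 kcal/mol at B3LYP-D3(BJ)/def2-SVP; the difference, 1.0 kcal/mol, is inside the margin.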